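Could you take me through this tetrazole's reaction, bond by bond?

Gladly, and we will take it slowly, beginning with the molecule at the reactant end of the path, where every bond is still as drawn: `Fc1ccccc1-[c:4]1[n:9][n:5][n:1](-c2ccccc2)[n:8]1`. Its ring has five atoms. Read it round from C4 and you meet N9, N5, N1 and N8, and then C4 again. C4 carries a phenyl group with a fluorine on it, and N1 carries a plain phenyl group. N9 and N5 are the two neighbouring ring atoms that stand between C4 and N1, while N8 stands alone between those same two atoms on the other side of the ring.

Now put both sides of the reaction next to each other: `Fc1ccccc1-[c:4]1[n:9][n:5][n:1](-c2ccccc2)[n:8]1>>Fc1ccccc1[C:4]#[N+:8][N-:1]c1ccccc1.[N:9]#[N:5]`.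

As drawn, from left to right, this step is a loss of dinitrogen from a 2,5-disubstituted tetrazole to a nitrile imine.

Compare the two sides atom by atom. N5 and N9 stand apart on the right as `[N:9]#[N:5]`, joined to each other by a triple bond, so C4-N9 and N1-N5 must break. The other product is `Fc1ccccc1[C:4]#[N+:8][N-:1]c1ccccc1`, an open chain with C4, N8 and N1 in a row. It has a triple bond drawn between C4 and N8, a positive charge on N8 and a negative charge on N1. The ring of five atoms is gone from the right side.

Before we walk along the path, here are the terms for what comes next. The level is B3LYP-D3(BJ)/def2-SVP in the gas phase and the energies are given in electronic energy, unless something else is named; a barrier is counted from the minimum at the reactant end of the path. The bond orders are of Wiberg's kind, in the IAO basis.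

The two bonds to watch are C4-N9 and N1-N5. 24% into the stretch of the path in which the bonds change, the electronic energy at B3LYP-D3(BJ)/def2-SVP in the gas phase stands at 26.5 kcal/mol above the minimum at the reactant end of the path; C4-N9 is 1.40 Å long (bond order 1.12), N1-N5 is 1.84 Å long (0.70).

Do the two bonds change together or one after the other? Along the path N1-N5 changes before C4-N9. N1-N5 is half changed at 28% of the stretch of the path in which the bonds change, and C4-N9 is half changed at 54% of that stretch.

Where does the transition state lie? The transition state lies at 59% of that stretch. Judged by how far the bond changes have come, the transition state is late. The path runs in one stage.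

How high is the transition state? The climb comes out as a 37.7 kcal/mol barrier in electronic energy above the minimum at the reactant end of the path at B3LYP-D3(BJ)/def2-SVP in the gas phase. Next to it stands a 46.7 kcal/mol barrier in electronic energy above the minimum at the reactant end of the path at ωB97M-V/def2-TZVP//B3LYP-D3(BJ)/def2-SVP in the gas phase.

Now return to C4-N9 and N1-N5 on the other side of the transition state. 98% into the stretch of the path in which the bonds change, the electronic energy at B3LYP-D3(BJ)/def2-SVP in the gas phase stands at 25.3 kcal/mol above the minimum at the reactant end of the path; C4-N9 is 2.41 Å long (bond order 0.08), N1-N5 is 2.53 Å long (0.07).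

At 98% of that stretch the path is not yet at its end: the energy there lies 8.9 kcal/mol above the minimum at the product end of the path. For the whole step, the calculation gives a reaction energy of 16.4 kcal/mol in electronic energy between the minima at the two ends of the path at B3LYP-D3(BJ)/def2-SVP in the gas phase.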